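Start with what the drawing of `O=[CH:8][NH:2][CH2:9][OH:4]` shows. N2 sits between two carbons. On one side is C8, the carbon of a formyl group, which carries its own doubly bonded oxygen and one hydrogen. On the other side is C9, a methylene carbon, and C9 carries the hydroxyl oxygen O4. The atoms run along the chain in the order C8, N2, C9, O4, with the formyl carbon at one end and the hydroxyl oxygen at the other.

The products are `[NH:2]=[CH2:9]` and `O=[CH:8][OH:4]`. Reading from one side to the other, the bookkeeping is plain. O4 keeps its hydrogen and ends up on the formyl carbon, so C8-O4 forms. The amide link N2-C8 breaks. The bond C9-O4 breaks as well. What is left of the middle of the chain is an imine, in which C9-N2 rises to a double bond. In the whole reaction, `O=[CH:8][NH:2][CH2:9][OH:4]>>[NH:2]=[CH2:9].O=[CH:8][OH:4]`, the hydroxyl group simply changes carbons and the molecule splits in two. At the saddle point the reacting atoms C8, N2, C9 and O4 form a ring of four atoms.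

For anyone who wants to quote an energy for this step, the convention comes first: the level is B3LYP-D3(BJ)/def2-SVP in the gas phase and the energies are given in electronic energy, unless something else is named; a barrier is counted from the minimum at the reactant end of the path. The saddle point and the minima on both sides were optimised there, and the other levels are single points on those structures.

How high is the climb through that four-membered ring? And how much does the number move when the level is changed?

The shifts come before the barriers themselves. Start with the dispersion term: at B3LYP-D3(BJ)/def2-SVP, in electronic energy, the D3(BJ) dispersion term moves the barrier, counted from the minimum at the reactant end of the path, by 0.5 kcal/mol, which counts as about the same. Next comes a change of level: going from B3LYP-D3(BJ)/def2-SVP to M06-2X/def2-TZVP//B3LYP-D3(BJ)/def2-SVP, in electronic energy in the gas phase, raises the barrier, counted from the minimum at the reactant end of the path, by 3.5 kcal/mol. For the remaining level, going from B3LYP-D3(BJ)/def2-SVP to ωB97M-V/def2-TZVP//B3LYP-D3(BJ)/def2-SVP, in electronic energy in the gas phase, moves the barrier, counted from the minimum at the reactant end of the path, by 0.4 kcal/mol, which counts as about the same.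

Now the barriers in the same order of levels: with the saddle point and the minima on both sides kept as optimised at B3LYP-D3(BJ)/def2-SVP, the barrier in electronic energy above the minimum at the reactant end of the path in the gas phase comes to 65.0 kcal/mol at B3LYP-D3(BJ)/def2-SVP, 65.5 kcal/mol at B3LYP/def2-SVP, 68.5 kcal/mol at M06-2X/def2-TZVP and 65.3 kcal/mol at ωB97M-V/def2-TZVP.

That leaves the energy balance between the two ends of the path. How does the pair of fragments stand against the intact chain? At the geometry's own level the calculation gives a 15.5 kcal/mol reaction energy in electronic energy between the minima at the two ends of the path at B3LYP-D3(BJ)/def2-SVP in the gas phase. With the dispersion term left out it gives a 14.9 kcal/mol reaction energy in electronic energy between the minima at the two ends of the path at B3LYP/def2-SVP//B3LYP-D3(BJ)/def2-SVP in the gas phase. The next level gives a 15.9 kcal/mol reaction energy in electronic energy between the minima at the two ends of the path at M06-2X/def2-TZVP//B3LYP-D3(BJ)/def2-SVP in the gas phase. The remaining one gives a 14.6 kcal/mol reaction energy in electronic energy between the minima at the two ends of the path at ωB97M-V/def2-TZVP//B3LYP-D3(BJ)/def2-SVP in the gas phase.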